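Question: how high is the barrier of the endo cycloaddition of `Brc1ccco1` with `C/C=C/C#N`, and what does that figure depend on?

Read the groups off the drawn structures. In `Br[c:1]1o[cH:6][cH:9][cH:2]1` C1 bears the bromine and is joined to the ring oxygen, and C6 on the other side of that oxygen bears a hydrogen. In `C/[CH:4]=[CH:5]/C#N` C4 bears the methyl group and C5 bears the cyano group. Two bonds form, C1-C4 and C6-C5. C1-C2, C9-C6 and C4-C5 each drop to a single bond, and C2-C9 rises to a double bond. The reacting atoms make a ring of six atoms at the transition state, and the oxygen ends up as a bridge in `C[C@H]1[C@H](C#N)[C@@H]2C=C[C@@]1(Br)O2`.

The forecaster reasoned that the oxygen feeds the diene and that the cyano group makes the alkene electrophilic. It reasoned that bromine on C1 would blunt the diene and that the methyl group on C4 would weaken the alkene. The contact of these two substituted carbons was expected to cost extra, so a raised barrier was expected. For the reaction energy, the forecaster argued that the five-membered ring gives up its special stabilisation, so only a mild release should remain.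

Now the convention: the level is ωB97M-V/def2-TZVP//B3LYP-D3(BJ)/def2-SVP in the gas phase and the energies are given in electronic energy, unless something else is named; a barrier is counted from the separated molecules. For the saddle point the calculation gives a 21.5 kcal/mol barrier in electronic energy above the separated molecules at ωB97M-V/def2-TZVP//B3LYP-D3(BJ)/def2-SVP in the gas phase. The blind forecast of 27.0 kcal/mol for the barrier in electronic energy above the separated molecules at ωB97M-V/def2-TZVP//B3LYP-D3(BJ)/def2-SVP in the gas phase lies 5.5 kcal/mol over the calculated value. The product side comes with a -15.5 kcal/mol reaction energy in electronic energy between the separate, relaxed molecules of the two sides at ωB97M-V/def2-TZVP//B3LYP-D3(BJ)/def2-SVP in the gas phase. On that energy, the blind forecast of -11.0 kcal/mol for the reaction energy in electronic energy between the separate, relaxed molecules of the two sides at ωB97M-V/def2-TZVP//B3LYP-D3(BJ)/def2-SVP in the gas phase lies 4.5 kcal/mol over the calculated value.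

Next, the starting point of the count. The two partners form a complex, and from it the same saddle point shows a 27.2 kcal/mol barrier in electronic energy above the complex of the two partners at ωB97M-V/def2-TZVP//B3LYP-D3(BJ)/def2-SVP in the gas phase.

Then the level of theory, on the same geometries: the barrier in electronic energy above the separated molecules in the gas phase, always with the saddle point and the minima on both sides as optimised at B3LYP-D3(BJ)/def2-SVP, comes to 18.1 kcal/mol at B3LYP-D3(BJ)/def2-SVP, 17.9 kcal/mol at PBE0-D3(BJ)/def2-TZVP, 20.7 kcal/mol at ωB97X-D/def2-SVP and 21.5 kcal/mol at ωB97M-V/def2-TZVP. Against the geometry's own level, in electronic energy in the gas phase, the change from B3LYP-D3(BJ)/def2-SVP to PBE0-D3(BJ)/def2-TZVP//B3LYP-D3(BJ)/def2-SVP moves the barrier, counted from the separated molecules, by 0.2 kcal/mol, which counts as about the same. For the other functional in the small basis, in electronic energy in the gas phase, the change from B3LYP-D3(BJ)/def2-SVP to ωB97X-D/def2-SVP//B3LYP-D3(BJ)/def2-SVP raises the barrier, counted from the separated molecules, by 2.6 kcal/mol.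

The medium comes at the end. Going from the gas phase to the SMD (solvation model based on density) continuum model of toluene at B3LYP-D3(BJ)/def2-SVP, in electronic energy, moves the barrier, counted from the separated molecules, by 0.9 kcal/mol, which counts as about the same. Going from the gas phase to the SMD (solvation model based on density) continuum model of acetonitrile at B3LYP-D3(BJ)/def2-SVP, in electronic energy, moves the barrier, counted from the separated molecules, by 0.6 kcal/mol, which counts as about the same.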